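Let us put on the board what the forecaster could see, and what it could not. It had the two drawn structures, the list of bonds that change, the level and the medium. It had no energy, no length and no bond order from the calculation. To fix the names, partner A is `C=[C:1]=[CH:3][CH2:8]O`, which bears C1, C3, H8 and C8, and partner B is `[CH2:9]=[NH:5]`, which bears N5 and C9.

We read the drawing together. C9-C1 forms and N5-H8 forms, while C8-H8 breaks. C1-C3 drops to a single bond, C8-C3 rises to a double bond, and C9-N5 drops to a single bond. The atoms C1, C3, C8, H8, N5 and C9 can be traced round as a closed loop of six, and the hydroxyl group sits on C8, the carbon that gives up H8.

Now the forecast. The forecaster reasoned that the imine would take up the hydrogen at nitrogen readily and that its carbon end would be open to attack by the central allene carbon. It argued that attack at this central carbon should be favourable, since the remaining double bonds would end up conjugated in the product. The forecaster thought that the hydroxyl group would weaken the bond from C8 to the migrating hydrogen, and that the new double bond would be stabilised by oxygen and by conjugation. From all this it expected a barrier below that of an ordinary thermal ene reaction of an imine. For the geometry, the forecaster pictured a carbon-carbon contact that would still be long and only partly made. It expected the hydrogen to be in mid-transfer, with a nitrogen-hydrogen distance that would exceed a normal bond of that kind. The forecaster judged that the heat released would pull the saddle point toward the reactants, but that the partial progress of both new bonds should balance this, and it guessed a central transition state.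

We turn to the optimised saddle point, beginning with the carbon-carbon contact, where we find a C9-C1 distance of 2.22 Å at the transition state. The forecast of 2.18 Å for C9-C1 was 0.04 Å too short, which counts as a hit. The migrating hydrogen comes next, and the nitrogen side has an N5-H8 distance of 1.38 Å. On that distance, the forecast of 1.38 Å for N5-H8 was exactly right, which counts as a hit. On the side that H8 leaves, the structure has a C8-H8 distance of 1.32 Å.

How far along are the bonds? A word on definitions: by bond order is meant the Wiberg bond order in the IAO basis, by charge the IAO charge, at B3LYP-D3(BJ)/def2-SVP. In those terms, the three forming and breaking bonds have made 41% of their change in bond order on average at the transition state, and the calculation assigns a synchronicity of 0.92 at the transition state. As to where the saddle point lies on the path, the blind forecast that the transition state would be central holds: this is a central transition state.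

That leaves the height, and we need a convention: unless something else is named, an energy here is an electronic energy at M06-2X/def2-TZVP on geometries from B3LYP-D3(BJ)/def2-SVP in the gas phase, and a barrier is counted from the complex of the two partners. The geometry level itself yields a 26.6 kcal/mol barrier in electronic energy above the complex of the two partners at B3LYP-D3(BJ)/def2-SVP in the gas phase. A second single-point functional returns a 32.8 kcal/mol barrier in electronic energy above the complex of the two partners at ωB97M-V/def2-TZVP//B3LYP-D3(BJ)/def2-SVP in the gas phase. Our reference level has a 31.5 kcal/mol barrier in electronic energy above the complex of the two partners at M06-2X/def2-TZVP//B3LYP-D3(BJ)/def2-SVP in the gas phase. The blind forecast of 26.0 kcal/mol for the barrier in electronic energy above the complex of the two partners at M06-2X/def2-TZVP//B3LYP-D3(BJ)/def2-SVP in the gas phase was 5.5 kcal/mol too low.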